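Let us put the step on the board and read the drawing: `c1c([C@H]2C[N:6]3[C@H](C2)C[C@H](NC(c2cc(Cl)c(N)cc2OC)=O)C[C@@H]3C)cccc1.C[CH2:9][Br:2]>>COc1cc(N)c(Cl)cc1C(=O)N[C@H]1C[C@H]2C[C@@H](c3ccccc3)C[N@+:6]2([CH2:9]C)[C@@H](C)C1.[Br-:2]`. N6 carries three carbons. One of them bears a methyl group, one is a ring-fusion carbon, and the third is a methylene group whose neighbour bears the phenyl ring. The substrate has a five-membered ring fused to a six-membered ring. N6 is one of the two atoms these rings share. C9 carries a methyl group, two hydrogens and Br2. The drawing shows an SN2 attack on an alkyl halide by a tertiary amine. On the right N6 bears four carbons and a formal positive charge, and bromide stands apart with a negative one. N6-C9 forms and C9-Br2 breaks.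

How high is the barrier of this step? And when we quote it, which kind of energy do we mean, and from which zero do we count?

Before we write any number, barriers start from the separated molecules, in gas-phase electronic energy, save where noted. Behind both geometries and energies stands a neural network potential named OrbMol v2. Our saddle point has a barrier that comes to 25.8 kcal/mol in electronic energy above the isolated molecules. A single starting conformer underlies the barrier.

That is the bare figure, with nothing of the vibrations in it. Our next kind of energy is free energy, with the low modes treated after Grimme. That treatment counts each vibration as something between an oscillator and a free rotor, closer to the rotor the softer the vibration. In free energy (1 atm, 298 K, low modes after Grimme), the barrier counted from the separate molecules lies 15.3 kcal/mol above its value in electronic energy. The free-energy figure for our saddle point is a barrier that comes to 41.1 kcal/mol in free energy above the isolated molecules.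

Now the second question. With two partners, what do we take as zero: the separated molecules, or the minimum the two partners form with each other? Reading the electronic energy again, our saddle point has a barrier that comes to 35.1 kcal/mol in electronic energy above the complex of both partners. Counting from the complex of the two partners instead of the isolated molecules adds 9.3 kcal/mol to the electronic barrier. For free energy the same saddle point has a barrier that comes to 35.8 kcal/mol in free energy above the complex of the two partners. The potential approximates ωB97M-V/def2-TZVPD.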